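`CC(C)O[C:9](=[O:2])[CH:3]=[C:8]=[O:1].FC(F)(F)[C:10]#[CH:5]>>CC(C)O[c:9]1[o:2][c:10](C(F)(F)F)[cH:5][c:8](=[O:1])[cH:3]1`

`FC(F)(F)[C:9]([CH:3]=[C:8]=[O:1])=[O:2].FC(F)(F)[C:10]#[CH:5]>>FC(F)(F)[c:9]1[cH:3][c:8](=[O:1])[cH:5][c:10](C(F)(F)F)[o:2]1`

One class holds both reactions shown: taken from left to right as drawn, either one is a [4+2] cycloaddition of an alpha-oxoketene with an alkyne to a 4H-pyran-4-one.

The alkyne on the left-hand side is the same in both reactions: C10 and C5 are joined by a triple bond, C10 bears a trifluoromethyl group and C5 a hydrogen. The other molecule on the left-hand side, in the isopropoxy member as in the trifluoromethyl member, is an open chain: O2 is doubly bonded to C9, C9 singly to C3, C3 doubly to C8, and C8 doubly to O1. The right-hand side of each reaction is one molecule with a six-membered ring. Its ring atoms run O2, C10, C5, C8, C3, C9, and O1 stands outside the ring on C8. Two new bonds, O2-C10 and C8-C5, close this ring; the left-hand side has neither. No pair of atoms bonded on the left-hand side loses its bond altogether. O2-C9 drops to a single bond, C3-C8 drops to a single bond, C10-C5 drops to a double bond, and C9-C3 rises to a double bond. The one group that is changed stands on C9: an isopropoxy group, bound through its oxygen, in the isopropoxy member, and a trifluoromethyl group in the trifluoromethyl member. On both sides of each reaction this group sits on C9, an atom whose bonds to O2 and C3 change, and next to O2, an atom of a new bond. C3 stands between C9 and C8, the carbon of the other new bond.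

Both reaction energies are defined alike: the difference between the separate, relaxed molecules of the two sides, with the left-hand side subtracted; the same structures, those optimised at B3LYP-D3(BJ)/def2-SVP, are used at both levels; gas phase and electronic energy are common to the four reaction energies; a difference of 1.0 kcal/mol or less is too close to call; above that, the lower reaction energy is the more negative or less positive one.

At B3LYP/def2-SVP, -45.7 kcal/mol is computed as the reaction energy of the isopropoxy member, -58.7 kcal/mol as that of the trifluoromethyl member; the trifluoromethyl member's reaction energy is the lower of the two, by 13.0 kcal/mol.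

At B3LYP-D3(BJ)/def2-SVP the isopropoxy member shows a reaction energy of -51.8 kcal/mol, the trifluoromethyl member one of -64.4 kcal/mol; the two differ by 12.6 kcal/mol, with the trifluoromethyl member the lower.

Subtracting the isopropoxy member's reaction energy from the trifluoromethyl member's gives the energy of a formal exchange: the trifluoromethyl member's reaction forwards, the isopropoxy member's backwards.

On going from B3LYP/def2-SVP to B3LYP-D3(BJ)/def2-SVP the reaction energy of the isopropoxy member shifts by -6.1 kcal/mol, the one of the trifluoromethyl member by -5.7 kcal/mol; with its sign, the difference is -13.0 kcal/mol before and -12.6 kcal/mol after the change, 0.4 kcal/mol apart.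

From 229 reactions of this class 333 pairs were formed and counted: a pair's difference changes by a median of 0.3 kcal/mol, against 6.0 kcal/mol for a reaction energy alone, both as sizes; in eight pairs out of ten the change is 0.9 kcal/mol or less; a lower member is named at B3LYP/def2-SVP in 228 pairs; at B3LYP-D3(BJ)/def2-SVP that member stays lower in 212, gives way in none, and the call is too close in 16; this pair was itself counted.

For one more pair from the class, take the difference as it stands at B3LYP/def2-SVP and use that value at B3LYP-D3(BJ)/def2-SVP: eight pairs out of ten stay within 0.9 kcal/mol; the ranking is kept in 212 of 228 ranked pairs; for a single reaction energy the median shift is 6.0 kcal/mol, two times the difference's 0.3 kcal/mol or more; agreement between the two settings is counted; the accuracy of either level is a separate matter.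

Carried over unchanged, this pair's difference would be off by 0.4 kcal/mol, within the 0.9 kcal/mol allowed; at B3LYP/def2-SVP as at B3LYP-D3(BJ)/def2-SVP, the lower reaction energy belongs to the trifluoromethyl member.

How often such an estimate holds was counted on some computed cases of the class; for further cases it may hold less often.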